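What can I say about this barrier before anything is computed for this molecule? I start with the drawings and nothing else.

The reactant is `Cc1cn[nH]c1`, with labels `Cc1c[nH][n:2][cH:3]1`. I see a five-membered ring holding two neighbouring nitrogens. One nitrogen already bears a hydrogen. The other one, N2, bears none. Next to N2 in the ring sits C3, and C3 carries H3. A methyl group stands on the ring carbon beside C3.

The product is `Cc1[cH+][nH][nH:2][c-:3]1`. Now both nitrogens bear a hydrogen. C3 has no hydrogen and is drawn with a negative formal charge, and another ring carbon is drawn with a positive one. So the bookkeeping is short. C3-H3 breaks. N2-H3 forms. Two bonds change, one of either sort. H3 moves from one ring atom to its direct neighbour, so N2, C3 and H3 are the reacting atoms, and they form a ring of three atoms at the transition state.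

That is the case. Which set of computed reactions can I lean on, and what holds it together?

What makes these reactions one class: N2-H3 forms, and C3-H3 breaks; one reactant molecule; the data set of Grambow, Pattanaik and Green, computed anew at B3LYP-D3(BJ)/def2-SVP. Nothing else is shared by rule. The numbers of the class are counted over 52 of the reactions of this class from the data set of Grambow, Pattanaik and Green that we have computed anew, drawn by lot, each with a path of our own that joins its two ends.

Before I take an energy from it, I fix the convention: barriers are counted from the minimum at the reactant end of the path; unless something else is named they are given in electronic energy, in the gas phase, at ωB97M-V/def2-TZVP//B3LYP-D3(BJ)/def2-SVP.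

How high do such barriers lie? The card has a median barrier of the class of 75.6 kcal/mol in electronic energy above the minimum at the reactant end of the path. That median is my anchor, and it is not this reaction's barrier. Toward the bottom of the spread I find a 10th-percentile barrier of the class of 64.9 kcal/mol. And the other end of the path? There the card has a median reaction energy of the class of 51.0 kcal/mol in electronic energy.

Now I turn to the prediction for my molecule. Checked afterwards, the class card's estimate of 75.3 kcal/mol for the barrier in electronic energy above the minimum at the reactant end of the path at ωB97M-V/def2-TZVP//B3LYP-D3(BJ)/def2-SVP in the gas phase, made without this reaction, came out 4.3 kcal/mol too low. How good is this kind of prediction over the set? The test returns a mean absolute error of 8.9 kcal/mol for the card's own estimate of the barrier in electronic energy (the median of the other members), each member left out in turn.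

Next, this reaction's own energies. For the hydrogen shift the calculation finds a barrier of 79.6 kcal/mol in electronic energy above the minimum at the reactant end of the path at ωB97M-V/def2-TZVP//B3LYP-D3(BJ)/def2-SVP in the gas phase. The product end of the path brings a reaction energy of 48.3 kcal/mol in electronic energy between the minima at the two ends of the path at ωB97M-V/def2-TZVP//B3LYP-D3(BJ)/def2-SVP in the gas phase.

Lengths remain. Where does H3 stand between its two partners at the saddle points of the set? For the forming bond the card has a median N2-H3 length of 1.18 Å at the transition states of the class and a 90th-percentile N2-H3 length of 1.25 Å. For the breaking bond it has a 10th-percentile C3-H3 length of 1.35 Å.

I take the forming bond of my molecule. Here the class card's estimate of 1.18 Å for N2-H3 at the transition state, made without this reaction, came out 0.01 Å too short. Then the breaking bond, where the class card's estimate of 1.39 Å for C3-H3 at the transition state, made without this reaction, came out 0.02 Å too long. The optimised saddle point itself has N2-H3 at 1.19 Å and C3-H3 at 1.37 Å at the transition state.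

How far has either bond changed there? One note on the yardstick: the bond orders are of Wiberg's kind, in the IAO basis, at B3LYP-D3(BJ)/def2-SVP. By that yardstick, C3-H3 and N2-H3 are about equally far along at the transition state. As for the place of the saddle point on the path, this is a central transition state.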